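The drawing `CC(C)(C)[C@@H:9]([CH:6]=[CH2:1])[O:2][C:5](C(Cl)(Cl)Cl)=[NH:3]>>CC(C)(C)/[CH:9]=[CH:6]/[CH2:1][NH:3][C:5](C(Cl)(Cl)Cl)=[O:2]` places a tert-butyl group on C9 and a trichloromethyl group on C5. The step drawn here, read from left to right, is a [3,3]-sigmatropic rearrangement of an allylic imidate to an amide (the Overman type). The reactant is an imidate. C9 is a stereocentre bearing one hydrogen, the tert-butyl group, O2 and the alkene carbon C6, and C6 is doubly bonded to the terminal methylene carbon C1. O2 links C9 to C5, and C5 carries a double bond to N3, which bears one hydrogen. Across this chain of atoms, N3-C1 forms and O2-C9 breaks. C5-O2 rises to a double bond and N3-C5 drops to a single bond: the product has its carbonyl group at C5, and N3 bears C1, C5 and its hydrogen. C9-C6 rises to a double bond and C6-C1 drops to a single bond: the new alkene, drawn trans, joins C9 to C6, and C1 is now a methylene group between C6 and N3. Both barriers count from the reactant at its lowest located minimum, at B3LYP-D3(BJ)/def2-SVP in the gas phase, with geometries and harmonic frequencies of that level; in this class one molecule passes through the saddle point. The energy that vibrations keep at absolute zero, the zero-point energy, differs between starting point and saddle point: that difference is added to the electronic barrier. With zero-point energy the barrier of this step reads 26.7 kcal/mol, in electronic energy 27.7 kcal/mol: they differ by the correction, -1.0 kcal/mol. -1.2 kcal/mol is the median correction over 226 of the class's steps, and -1.7 kcal/mol to -0.9 kcal/mol holds four in five of them; the step told here lies inside that range. An estimate for a further step of the class: its electronic barrier with 1.2 kcal/mol taken off, give or take 0.5 kcal/mol; at least four counted steps in five bear that out. Applied here the rule yields 26.5 kcal/mol, the calculation 26.7 kcal/mol; that leaves 0.2 kcal/mol, which is inside the margin. The path computed for this step runs through the chair saddle point.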